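Let us stand at the board and begin with what the drawing gives us. The step as drawn is `C[N:1](C)[C@@:7]1(CC=O)[N:8]=[N:4]1>>C[N:1](C)[C:7]CC=O.[N:8]#[N:4]`. On the left we have a three-membered ring. C7 is its one carbon, and N8 and N4 are its two nitrogens, joined to each other by a double bond. Neither N8 nor N4 bears a substituent: each has one bond to C7 and its bond to the other nitrogen. C7 carries two groups outside the ring. One is a dimethylamino group, attached through N1, with two methyl groups on that nitrogen. The other is a chain of a methylene group and an aldehyde group, which places the aldehyde carbon two bonds away from C7. Every atom is drawn neutral.

The step drawn here, read from left to right, is a loss of dinitrogen from a diazirine to a carbene.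

On the right stand two species, `C[N:1](C)[C:7]CC=O` and `[N:8]#[N:4]`. C7 keeps both of its groups, and N1 is bonded to C7 on both sides of the arrow, as is the methylene carbon. The aldehyde group is drawn alike on both sides. Two bonds break, C7-N8 and C7-N4, and N8 and N4 leave together as a molecule of dinitrogen, drawn with a triple bond.

Before we write any number on the board, we agree on our terms. Barriers are counted from the minimum at the reactant end of the path; unless something else is named they are given in electronic energy, in the gas phase, at B3LYP-D3(BJ)/def2-SVP. By bond order is meant the Wiberg bond order in the IAO basis.

With the ring and its two breaking bonds in front of us, three things are open. How high is the climb from the ring to the transition state? The calculation arrives at a barrier in electronic energy above the minimum at the reactant end of the path at B3LYP-D3(BJ)/def2-SVP in the gas phase that comes to 14.9 kcal/mol. Right beside it stands a barrier in electronic energy above the minimum at the reactant end of the path at ωB97M-V/def2-TZVP//B3LYP-D3(BJ)/def2-SVP in the gas phase that comes to 19.5 kcal/mol.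

How far have the bond changes come at the transition state? Judged by how far the bond changes have come at the transition state, 30% on average (under 40% early, over 60% late), the transition state is early; the per cent of the stretch says where it lies on the way, which is another measure.

And where does the transition state lie? The transition state lies at 23% of the stretch of the path in which the bonds change.

Now we put a finger on C7 and the two nitrogens attached to it, N8 and N4, and look at the two ring bonds: 23% into the stretch of the path in which the bonds change, the electronic energy at B3LYP-D3(BJ)/def2-SVP in the gas phase stands at 14.9 kcal/mol above the minimum at the reactant end of the path; C7-N8 is 1.61 Å long (bond order 0.80), C7-N4 is 1.98 Å long (0.50).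

Then we return to C7-N8 and C7-N4: 49% into that stretch the energy stands at 3.2 kcal/mol; C7-N8 is 1.98 Å long (bond order 0.35), C7-N4 is 2.36 Å long (0.22).

The point at 49% of that stretch is not the path's end: its energy stands 21.7 kcal/mol above the minimum at the product end of the path. The step carries a -18.5 kcal/mol reaction energy in electronic energy between the minima at the two ends of the path at B3LYP-D3(BJ)/def2-SVP in the gas phase.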